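A: The step as drawn is `Cl[C:5](/[CH:7]=[CH:8]\[CH3:4])=[CH:9]\c1ccccc1>>Cl/[C:5](=[CH:7]/[CH:8]=[CH2:4])[CH2:9]c1ccccc1`. The phenyl ring sits on C9, the chlorine sits on C5 next to it, and C4 is a methyl carbon on C8.

B: Which bonds change?

A: H4 moves from C4 to C9: the H4-C4 bond breaks and the new H4-C9 bond forms. C4-C8 and C7-C5 each rise to a double bond, while C8-C7 and C5-C9 each drop to a single bond.

A: The step drawn here, read from left to right, is a [1,5]-sigmatropic hydrogen shift.

B: How high should the barrier be, reading only the structures?

A: The forecaster reasoned that a strong carbon-hydrogen bond would be partly broken at the saddle point and that this cost would set the barrier. It reasoned that the phenyl group on C9 would delocalize the partial charge and radical-like character at that terminus and that this would ease the climb. The forecaster expected the chlorine on C5 to do little.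

B: And the energy of the step?

A: The forecaster judged that conjugation of the diene with the phenyl ring would favour the reactant. It expected the product to lose that conjugation and to pay for a terminal double bond. It thought the chlorine on a trisubstituted alkene carbon would offset part of that cost. It concluded that the step should be uphill.

B: What does the calculation give for the barrier?

A: Here the level is ωB97M-V/def2-TZVP//B3LYP-D3(BJ)/def2-SVP in the gas phase, energies are told in electronic energy and a barrier is measured from the reactant at its lowest located minimum, save where something else is named. The saddle point comes with a barrier of 37.9 kcal/mol at ωB97M-V/def2-TZVP//B3LYP-D3(BJ)/def2-SVP in the gas phase, in electronic energy, above the reactant at its lowest located minimum. The blind forecast of 34.0 kcal/mol for the barrier in electronic energy above the reactant at its lowest located minimum at ωB97M-V/def2-TZVP//B3LYP-D3(BJ)/def2-SVP in the gas phase came out 3.9 kcal/mol too low.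

B: Where else can the count start?

A: Seen from the path itself, the saddle point carries a barrier of 37.9 kcal/mol at ωB97M-V/def2-TZVP//B3LYP-D3(BJ)/def2-SVP in the gas phase, in electronic energy, above the minimum at the reactant end of the path.

B: And on the same geometries with other methods?

A: The barrier in electronic energy above the reactant at its lowest located minimum in the gas phase, always with the saddle point and the minima on both sides as optimised at B3LYP-D3(BJ)/def2-SVP, comes to 35.5 kcal/mol at B3LYP-D3(BJ)/def2-SVP, 36.8 kcal/mol at B3LYP-D3(BJ)/6-31G(d), 37.5 kcal/mol at M06-2X/6-311+G(d,p) and 37.9 kcal/mol at ωB97M-V/def2-TZVP.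

B: What does the smaller basis shift amount to?

A: Set against B3LYP-D3(BJ)/def2-SVP, B3LYP-D3(BJ)/6-31G(d)//B3LYP-D3(BJ)/def2-SVP raises the barrier, counted from the reactant at its lowest located minimum, by 1.3 kcal/mol; both barriers are in electronic energy in the gas phase.

B: And the shift for the Minnesota functional?

A: Set against B3LYP-D3(BJ)/def2-SVP, M06-2X/6-311+G(d,p)//B3LYP-D3(BJ)/def2-SVP raises the barrier, counted from the reactant at its lowest located minimum, by 2.0 kcal/mol; both barriers are in electronic energy in the gas phase.

B: Where does the step lead?

A: The path ends with a 2.4 kcal/mol reaction energy at ωB97M-V/def2-TZVP//B3LYP-D3(BJ)/def2-SVP in the gas phase, in electronic energy, between the minima at the two ends of the path. The geometry's own method has a 5.2 kcal/mol reaction energy at B3LYP-D3(BJ)/def2-SVP in the gas phase, in electronic energy, between the minima at the two ends of the path. The calculation also holds a -0.6 kcal/mol reaction energy at ωB97M-V/def2-TZVP//B3LYP-D3(BJ)/def2-SVP in the gas phase, in electronic energy, between the reactant and the product, each at its lowest located minimum. The blind forecast of 6.0 kcal/mol for the reaction energy in electronic energy between the reactant and the product, each at its lowest located minimum at ωB97M-V/def2-TZVP//B3LYP-D3(BJ)/def2-SVP in the gas phase came out 6.6 kcal/mol too high.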